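`CC(C)(C)C[C@@:8]1([N:2](C)C)[N:5]=[N:9]1`

The carbon C8 carries a dimethylamino group through N2 and a methylene group that bears a tert-butyl group, and it stands in a three-membered ring with the two nitrogen atoms N5 and N9: `CC(C)(C)C[C@@:8]1([N:2](C)C)[N:5]=[N:9]1>>CC(C)(C)C[C:8][N:2](C)C.[N:5]#[N:9]`. As drawn, from left to right, this step is a loss of dinitrogen from a diazirine to a carbene. C8 has four neighbours, namely N2, N5, N9 and the methylene carbon, and it bears no hydrogen. The ring holds one double bond, N5-N9, and two single bonds, C8-N5 and C8-N9. Neither N5 nor N9 bears a substituent outside the ring. N2 bears two methyl groups, and N2-C8 is drawn as a single bond on both sides of the arrow. The tert-butyl group stands one carbon away from C8, with the methylene carbon between them. No atom in the drawing carries a formal charge. One molecule stands on the left of the arrow and two stand on the right. Two bonds break: C8-N5 and C8-N9, both in the same step. N5-N9 rises to a triple bond, and these two atoms make up the dinitrogen molecule, which has no bond to carbon. The methylene carbon, the tert-butyl group and the two methyl groups on N2 keep their bonds as drawn. What is new in the other product is the state of C8: it has two neighbours, N2 and the methylene carbon, and two of its valence electrons stand in no bond. B3LYP-D3(BJ)/def2-SVP for energies, geometries and harmonic frequencies alike, an ideal gas at 298.15 K and 1 atm; in this class one molecule passes through the saddle point, and barriers count from the reactant at its lowest located minimum. Added here are the changes in zero-point energy and thermal enthalpy and the entropy term, which is minus the temperature times the change in entropy. 16.1 kcal/mol in electronic energy, 14.5 kcal/mol in free energy: a correction of -1.6 kcal/mol. The entropy term alone comes to -0.1 kcal/mol: a single molecule keeps its translation and nearly all its rotation on the way to the saddle point. 53 reactions of the class are counted: their median correction is -2.1 kcal/mol, and four of five run from -2.8 kcal/mol to -1.3 kcal/mol; here it lies inside that range. For a further reaction of the class: its electronic barrier less 2.1 kcal/mol, margin 0.8 kcal/mol: enough in at least four of five counted reactions. For this reaction the median correction gives 14.0 kcal/mol, the computed barrier 14.5 kcal/mol: a gap of 0.5 kcal/mol, inside the margin.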